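Look at the two molecules before you think of any energy. The nitrone `COc1ccc(/[CH:6]=[N+:5](/C)[O-:1])cc1` carries a methoxy-substituted aryl ring on C6, a methyl group on N5, and a formally negative O1 next to the formally positive N5. The alkyne `[CH:4]#[C:8]C` has a methyl group on C8 and only a hydrogen on C4. What has to happen? C6-C8 forms and O1-C4 forms, and the product `COc1ccc([C@H:6]2[C:8](C)=[CH:4][O:1][N:5]2C)cc1` holds a ring of five atoms. C6-N5 drops to a single bond, and C8-C4 is left as a double bond inside that ring.

How would you estimate the climb from this alone? The forecaster reasoned that the methoxy group should steady the nitrone and so push the barrier up slightly. It reasoned that the methyl group on C8 would get in the way of the new carbon-carbon bond. The forecaster judged the alkyne to be unactivated, so the barrier should lie in the middle range for additions of this kind. For the reaction energy, the forecaster argued that two pi bonds would be traded for two sigma bonds and that a charge-separated partner would become a neutral ring. It expected some of that gain to be given back, since the link between the nitrone and its aryl ring would be lost.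

Now we need a convention: the level is ωB97M-V/def2-TZVP//B3LYP-D3(BJ)/def2-SVP in the gas phase and the energies are given in electronic energy, unless something else is named; a barrier is counted from the separated molecules. With that settled, the calculation finds an 18.3 kcal/mol barrier in electronic energy above the separated molecules at ωB97M-V/def2-TZVP//B3LYP-D3(BJ)/def2-SVP in the gas phase. On the height of the saddle point, the blind forecast of 18.0 kcal/mol for the barrier in electronic energy above the separated molecules at ωB97M-V/def2-TZVP//B3LYP-D3(BJ)/def2-SVP in the gas phase came out 0.3 kcal/mol too low, which counts as a hit. The blind forecast of -31.0 kcal/mol for the reaction energy in electronic energy between the separate, relaxed molecules of the two sides at ωB97M-V/def2-TZVP//B3LYP-D3(BJ)/def2-SVP in the gas phase came out 12.9 kcal/mol too high.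

From where else can you count? The two partners form a complex on their way in, and from it you get a 23.1 kcal/mol barrier in electronic energy above the complex of the two partners at ωB97M-V/def2-TZVP//B3LYP-D3(BJ)/def2-SVP in the gas phase. At the geometry's own level, counted from the complex of the two partners the barrier in electronic energy at B3LYP-D3(BJ)/def2-SVP in the gas phase is 6.3 kcal/mol higher than counted from the separated molecules. One caution: in a basis of this size each partner borrows the other's basis functions once the two are close, which lowers the complex and the transition state by a few kcal/mol against the separated molecules (basis-set superposition).

Which numbers do other levels give on the same geometries? Set side by side, the barrier in electronic energy above the separated molecules in the gas phase, always with the saddle point and the minima on both sides as optimised at B3LYP-D3(BJ)/def2-SVP, comes to 13.9 kcal/mol at B3LYP-D3(BJ)/def2-SVP, 20.1 kcal/mol at M06-2X/def2-TZVP, 21.0 kcal/mol at ωB97X-D/def2-TZVP and 18.3 kcal/mol at ωB97M-V/def2-TZVP. As shifts, in electronic energy in the gas phase, the change from B3LYP-D3(BJ)/def2-SVP to M06-2X/def2-TZVP//B3LYP-D3(BJ)/def2-SVP raises the barrier, counted from the separated molecules, by 6.3 kcal/mol, and in electronic energy in the gas phase, the change from B3LYP-D3(BJ)/def2-SVP to ωB97X-D/def2-TZVP//B3LYP-D3(BJ)/def2-SVP raises the barrier, counted from the separated molecules, by 7.2 kcal/mol.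

That leaves the medium. For the first solvent model, going from the gas phase to a conductor-like polarizable continuum model of toluene at B3LYP-D3(BJ)/def2-SVP, in electronic energy, raises the barrier, counted from the separated molecules, by 2.2 kcal/mol. For the second, going from the gas phase to a conductor-like polarizable continuum model of acetonitrile at B3LYP-D3(BJ)/def2-SVP, in electronic energy, raises the barrier, counted from the separated molecules, by 3.9 kcal/mol.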